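A tert-butyl group sits on one alkene carbon and a boron-bearing methylene group on the other in the reaction `CC(C)(C)/[CH:3]=[CH:6]/[CH2:8][B:2]1OCCO1>>CC(C)(C)[C@H:3]([CH:6]=[CH2:8])[B:2]1OCCO1`. As drawn, from left to right, this step is a 1,3-borotropic shift of an allylboron compound. The reactant holds an open chain of three carbons, C3, C6 and C8, and the double bond between C3 and C6 is drawn trans. C3 carries one hydrogen and the tert-butyl group, whose central carbon is quaternary and bears three methyl groups. C6 carries one hydrogen. C8 carries two hydrogens and the boron atom B2. The boron atom has three neighbours as drawn: this carbon and two oxygen atoms. The two oxygen atoms are linked by a two-carbon bridge, and this closes a saturated five-membered ring of one boron, two oxygen and two carbon atoms. No bond of this ring changes in the step as drawn. The step moves boron from one end of the three-carbon chain to the other: B2-C8 breaks and a new bond B2-C3 forms. In the same step C6-C3 drops to a single bond and C8-C6 rises to a double bond. No atom enters or leaves, so reactant and product are isomers. The product has a vinyl group with a methylene end at C8. C3 now bears four different groups, namely hydrogen, the tert-butyl group, the boron atom and the vinyl group, and this makes it a stereocentre, drawn as one enantiomer. The geometries come from B3LYP-D3(BJ)/def2-SVP; the barriers, electronic energies in the gas phase, count from the reactant at its lowest located minimum. At B3LYP/def2-SVP this step's barrier is 44.6 kcal/mol, at B3LYP-D3(BJ)/def2-SVP 41.4 kcal/mol: a move by -3.2 kcal/mol. The class's own record, 87 steps computed alike: a median move of -2.5 kcal/mol, eight of ten from -3.1 kcal/mol to -1.6 kcal/mol: this step lies under the lower end of that span. The barrier at B3LYP/def2-SVP with the class's median added came within 0.9 kcal/mol of the barrier at B3LYP-D3(BJ)/def2-SVP in eight of ten or more of these steps: allow for as much on a next step of the class. For this step the sum is 42.1 kcal/mol and the barrier at B3LYP-D3(BJ)/def2-SVP 41.4 kcal/mol: 0.7 kcal/mol apart, within the allowance; that allowance is the span's longer side: a step can lie beyond the nearer end of the span and within the allowance; with nothing added the two barriers lie 3.2 kcal/mol apart; this step is itself among the 87 steps counted.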